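Let us begin with the bonds that change in `FC(F)(F)[C:1]1=[N:7][C@H:6](c2ncco2)[CH2:3]1>>FC(F)(F)[C:1](/[N:7]=[CH:6]/c1ncco1)=[CH2:3]`. C3-C6 has to break. C3-C1 rises to a double bond, N7-C6 rises to a double bond, and C1-N7 drops to a single bond. The reactant carries a four-membered ring. On the board, C1 bears the trifluoromethyl group, C6 bears the oxazole ring and a hydrogen, and C3 is a methylene carbon. Once the ring has opened, we read the chain C3, C1, N7, C6, with a double bond at each end and the trifluoromethyl group still on C1.

The step drawn here, read from left to right, is a four-electron ring opening of a 1-azetine.

Now let us put our questions on the board. How high is the saddle point between these two structures? What happens to that number when we leave the bare electronic energy for other kinds of energy? From which minimum do we count? And where does the step lead?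

We need a convention before any number: the level is ωB97M-V/def2-TZVP//B3LYP-D3(BJ)/def2-SVP in the gas phase and the energies are given in electronic energy, unless something else is named; a barrier is counted from the reactant at its lowest located minimum. The calculation places the saddle point at a barrier in electronic energy above the reactant at its lowest located minimum at ωB97M-V/def2-TZVP//B3LYP-D3(BJ)/def2-SVP in the gas phase that comes to 33.5 kcal/mol.

Next we take the kinds of energy in turn. With zero-point energy included, we write down a barrier in electronic energy with zero-point energy above the reactant at its lowest located minimum at ωB97M-V/def2-TZVP//B3LYP-D3(BJ)/def2-SVP in the gas phase that comes to 31.7 kcal/mol. Enthalpy comes next, with a barrier in enthalpy above the reactant at its lowest located minimum at ωB97M-V/def2-TZVP//B3LYP-D3(BJ)/def2-SVP in the gas phase that comes to 31.7 kcal/mol. For free energy we have a barrier in free energy (harmonic, 1 atm) above the reactant at its lowest located minimum at ωB97M-V/def2-TZVP//B3LYP-D3(BJ)/def2-SVP in the gas phase that comes to 31.7 kcal/mol. Beside these barriers we note that going from electronic energy to free energy (harmonic, 1 atm) at B3LYP-D3(BJ)/def2-SVP in the gas phase lowers the barrier, counted from the reactant at its lowest located minimum, by 1.8 kcal/mol.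

The treatment of low modes after Grimme places the entropy of each vibration between that of a harmonic oscillator and that of a free rotor, the softer the vibration the closer to the rotor, while zero-point energy and enthalpy stay harmonic. With that treatment we write a barrier in free energy (low modes after Grimme, 1 atm) above the reactant at its lowest located minimum at ωB97M-V/def2-TZVP//B3LYP-D3(BJ)/def2-SVP in the gas phase that comes to 31.6 kcal/mol.

The standard state is the last thing on our list. For the other standard state we have a barrier in free energy (harmonic, 1 M) above the reactant at its lowest located minimum at ωB97M-V/def2-TZVP//B3LYP-D3(BJ)/def2-SVP in the gas phase that comes to 31.7 kcal/mol. Beside it stands a barrier in free energy (low modes after Grimme, 1 M) above the reactant at its lowest located minimum at ωB97M-V/def2-TZVP//B3LYP-D3(BJ)/def2-SVP in the gas phase that comes to 31.6 kcal/mol.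

Where else can the count begin? The path has a minimum of its own at its reactant end. Taking that minimum as the zero, the saddle point carries a barrier in electronic energy above the minimum at the reactant end of the path at ωB97M-V/def2-TZVP//B3LYP-D3(BJ)/def2-SVP in the gas phase that comes to 33.1 kcal/mol.

Finally, we look at the far end of the path. The step shows a -5.8 kcal/mol reaction energy in electronic energy between the minima at the two ends of the path at ωB97M-V/def2-TZVP//B3LYP-D3(BJ)/def2-SVP in the gas phase. The calculation also has a -11.7 kcal/mol reaction energy in electronic energy between the minima at the two ends of the path at B3LYP-D3(BJ)/def2-SVP in the gas phase.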